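We stand at the reactant end of the path and draw what is on the board: `CC/C=[C:2](/[NH2+:1]OC)[O-:8].[OH2:5]>>CC/C=[C:2](/[NH:1]OC)[OH:8].[OH2:5]`. Let us read the left side slowly. C2 carries O8, N1 and a double bond to the carbon that bears the ethyl group. O8 has a formal negative charge. N1 has a formal positive charge, and on it sit two hydrogens, one of them H1, and a methoxy group. The partner is one water molecule: O5, with H5 and a second hydrogen that carries no label.

Now the right side. O8 holds the former H5, so C2 bears a hydroxyl group. N1 keeps one hydrogen and the methoxy group, and both formal charges are gone. The water is there again, now with the former H1 on O5.

Four bonds are in play: H1-O5 and O8-H5 form, H1-N1 and O5-H5 break. As drawn, from left to right, this step is a proton transfer step of an addition of a nitrogen nucleophile to a heterocumulene (the proton moves in the zwitterion over one relay molecule).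

For the heights along the path, unless the sentence names something else, read every energy as electronic energy at B3LYP-D3(BJ)/ma-def2-SVP (with p functions on hydrogen) in a conductor-like polarizable continuum model of water and every barrier as measured from the complex of the two partners; the geometries were optimised in that medium too. And where we speak of how far a bond has moved, the bond orders are of Wiberg's kind, in the IAO basis.

Let us walk along the path now, with our eyes on H1 and H5, the two hydrogens that change partners. In the calculation, the point at 25% of the stretch of the path in which the bonds change has an electronic energy at B3LYP-D3(BJ)/ma-def2-SVP (with p functions on hydrogen) in a conductor-like polarizable continuum model of water of 3.8 kcal/mol above the complex of the two partners, with 1.52 Å for H1-O5 (bond order 0.19), 1.41 Å for O8-H5 (0.26), 1.08 Å for H1-N1 (0.69), 1.04 Å for O5-H5 (0.62).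

Where does the transition state lie? The transition state is reached at 37% of the stretch of the path in which the bonds change. How high does the path stand there? The computed climb comes out as a barrier of 7.4 kcal/mol at B3LYP-D3(BJ)/ma-def2-SVP (with p functions on hydrogen) in a conductor-like polarizable continuum model of water, in electronic energy, above the complex of the two partners. Right beside it we set a barrier of 8.6 kcal/mol at ωB97M-V/def2-TZVP//B3LYP-D3(BJ)/ma-def2-SVP (with p functions on hydrogen) in a conductor-like polarizable continuum model of water, in electronic energy, above the complex of the two partners.

How far have the bond changes come at that point? Judged by how far the bond changes have come at the transition state, 43% on average (under 40% early, over 60% late), the transition state is central; the per cent of the stretch says where it lies on the way, which is another measure. Which bonds stand further along there? O8-H5 is further along than H1-N1 at the transition state, and O5-H5 is further along than H1-N1 at the transition state.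

And do the bonds change together or one after the other? Along the path H1-O5 and H1-N1 change together, and along the path O8-H5 and O5-H5 change together. The path has a single stage.

We go on beyond the transition state. The four labels to read again are H1-O5, O8-H5, H1-N1 and O5-H5. Along the computed path, the point at 73% of the stretch of the path in which the bonds change has an electronic energy at B3LYP-D3(BJ)/ma-def2-SVP (with p functions on hydrogen) in a conductor-like polarizable continuum model of water of 4.0 kcal/mol below the complex of the two partners, with 1.00 Å for H1-O5 (bond order 0.70), 1.00 Å for O8-H5 (0.70), 1.68 Å for H1-N1 (0.17), 1.62 Å for O5-H5 (0.16).

At 73% of that stretch the path is not yet at its end: the energy there lies 5.3 kcal/mol above the minimum at the product end of the path. The calculation gives a reaction energy of -9.3 kcal/mol at B3LYP-D3(BJ)/ma-def2-SVP (with p functions on hydrogen) in a conductor-like polarizable continuum model of water, in electronic energy, between the minima at the two ends of the path.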